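`C=C/[CH:2]=[N+:7](\C)[CH2-:4].CC(C)[C:8]#[CH:3]`

Student: Can you take me along the path from these two molecules to the ring they end up in?

Tutor: Two bonds have to be made, C2-C3 and C4-C8, and as drawn no bond breaks. Here is the reaction: `C=C/[CH:2]=[N+:7](\C)[CH2-:4].CC(C)[C:8]#[CH:3]>>C=C[C@@H:2]1[N:7](C)[CH2:4][C:8](C(C)C)=[CH:3]1`. Take your time with the labels, because we follow them from here on.

Start on the left. In `C=C/[CH:2]=[N+:7](\C)[CH2-:4]`, C2 is doubly bonded to N7, and N7 carries a formal positive charge. N7 also holds a methyl group and is singly bonded to C4, a methylene end with a formal negative charge. C2 carries the vinyl group. In `CC(C)[C:8]#[CH:3]`, C3 and C8 are joined by a triple bond: C3 has its hydrogen, and C8 bears the isopropyl group.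

It helps to say in words what each new bond joins. C2-C3 joins the carbon with the vinyl group to the terminal carbon of the alkyne. C4-C8 joins the methylene end to the carbon with the isopropyl group. N7 already stands between C2 and C4, so the chain on the left supplies three ring atoms and the alkyne supplies two.

The product `C=C[C@@H:2]1[N:7](C)[CH2:4][C:8](C(C)C)=[CH:3]1` has a five-membered ring. Walk round it and you meet C2, N7, C4, C8 and C3. Both formal charges are gone there. C2-N7 drops to a single bond, and C3-C8 drops to a double bond. C2 now carries a hydrogen, the vinyl group, N7 and C3.

The step drawn here, read from left to right, is a 1,3-dipolar cycloaddition of an azomethine ylide to an alkyne.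

C2-C3 and C4-C8 are the two bonds to watch along the path. From here on, unless the sentence names something else, read every energy as electronic energy at B3LYP-D3(BJ)/def2-SVP in the gas phase and every barrier as measured from the complex of the two partners. Also, the bond orders are of Wiberg's kind, in the IAO basis and the charges are IAO charges. The path runs in one stage.

Where does the transition state lie? The transition state is reached at 30% of the stretch of the path in which the bonds change. Watch C2-C3 and C4-C8 there. Once 30% of the stretch of the path in which the bonds change lies behind, the electronic energy at B3LYP-D3(BJ)/def2-SVP in the gas phase has come to 5.5 kcal/mol above the complex of the two partners; C2-C3 measures 2.45 Å (bond order 0.21), C4-C8 measures 2.40 Å (0.24).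

How high is that barrier? The calculation puts it at a barrier of 5.5 kcal/mol above the complex of the two partners, in electronic energy at B3LYP-D3(BJ)/def2-SVP in the gas phase. Beside it stands a barrier of 6.1 kcal/mol above the complex of the two partners, in electronic energy at ωB97M-V/def2-TZVP//B3LYP-D3(BJ)/def2-SVP in the gas phase.

How far have the two forming bonds come at that point, in bond order? The two forming bonds have made 21% of their change in bond order at the transition state, on average: by that measure (under 40% early, over 60% late) it is early; where it lies on the way, in per cent of the stretch, is another measure.

Stay with C2-C3 and C4-C8. Once 96% of the stretch of the path in which the bonds change lies behind, the electronic energy at B3LYP-D3(BJ)/def2-SVP in the gas phase has come to 48.9 kcal/mol below the complex of the two partners; C2-C3 measures 1.68 Å (bond order 0.92), C4-C8 measures 1.57 Å (0.96).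

From the point at 96% of that stretch the energy has 20.5 kcal/mol yet to fall to the minimum at the product end of the path. The calculation gives a -69.4 kcal/mol reaction energy between the minima at the two ends of the path, in electronic energy at B3LYP-D3(BJ)/def2-SVP in the gas phase.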